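`C1CC1[N+:2](=[CH2:4])[O-:3].FC(F)[C:5]#[CH:6]>>FC(F)[C:5]1=[CH:6][O:3][N:2](C2CC2)[CH2:4]1`

`CC[N+:2](=[CH2:4])[O-:3].FC(F)[C:5]#[CH:6]>>CC[N:2]1[CH2:4][C:5](C(F)F)=[CH:6][O:3]1`

As drawn, from left to right, either reaction is a 1,3-dipolar cycloaddition of a nitrone to an alkyne.

Same in the cyclopropyl member and the ethyl member: one alkyne and the nitrone core it meets. The alkyne is terminal, with a difluoromethyl group on C5 and a hydrogen on C6. In the nitrone, N2 carries a formal plus charge, O3 carries a formal minus charge, and C4 is a methylene end double-bonded to N2. In both reactions, C4-C5 forms and O3-C6 forms. C4-N2 drops to a single bond, and N2 and O3 end up neutral as drawn. C5-C6 goes from triple to double.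

The one thing changed is the group on N2: a cyclopropyl group in the cyclopropyl member, an ethyl group in the ethyl member. Each is attached through one carbon, directly on N2. N2 takes no new bond itself, but it stands next to both C4 and O3, the two nitrone atoms that do. The group's own bonds stay as drawn.

Each product is a five-membered ring of N2, O3, C6, C5 and C4, with a double bond between C5 and C6. The difluoromethyl group stays on C5, C4 is a ring methylene between N2 and C5, and N2 keeps its cyclopropyl or ethyl group.

Two barriers that lie 1.0 kcal/mol or less apart count as too close to call; the barriers are given at B3LYP-D3(BJ)/def2-SVP, in the gas phase, all of them; the zero of both barriers is the separated molecules; each structure is optimised at B3LYP-D3(BJ)/def2-SVP, and the harmonic frequencies are computed on it at the same level; a free energy here means 298.15 K and an ideal gas at 1 atm for every molecule; two freely moving molecules have become one body at the saddle point, which trades translation and rotation for vibration, and the free energy counts this trade where the electronic energy does not.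

The cyclopropyl member's barrier stands at 5.1 kcal/mol and the ethyl member's at 3.5 kcal/mol in electronic energy: the two lie 1.6 kcal/mol apart, and the ethyl member has the lower barrier.

In free energy, the cyclopropyl member has a barrier of 17.8 kcal/mol and the ethyl member one of 17.3 kcal/mol; at 0.5 kcal/mol apart the two are too close to call.

With the change of the kind of energy the cyclopropyl member's barrier moves by +12.7 kcal/mol and the ethyl member's by +13.8 kcal/mol; the gap, the ethyl member's barrier less the cyclopropyl member's, goes from -1.6 kcal/mol to -0.5 kcal/mol: a move of 1.1 kcal/mol.

Taking the counted pairs of the class together, 264 pairs of 272 reactions, the same change of the kind of energy moves a barrier by 13.4 kcal/mol in the median and a pair's gap by 0.5 kcal/mol, sizes without sign; eight of ten gaps move by 0.9 kcal/mol or less; counted over the 181 pairs whose gap is called in electronic energy: the same order in free energy in 162, the other order in none, too close to call in 19; this pair is one of those counted.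

Should a further pair of this class come up, take the gap in electronic energy as the estimate of the gap in free energy, usually to within 0.9 kcal/mol; against a gap's 0.5 kcal/mol, a barrier's own median move is 13.4 kcal/mol: twice as much or more; none of these numbers says how accurate the harmonic treatment is.

This pair's own move of the gap, 1.1 kcal/mol, lies beyond the 0.9 kcal/mol that covers eight cases of ten; the ethyl member has the lower barrier in electronic energy; in free energy the two are too close to call.

How often such an estimate holds was counted on some computed cases of the class; for further cases it may hold less often.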